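Which bonds have to be made and broken in `COC(=O)c1ccc([C:9]2=[CH:7][CH2:8][CH:11]=[CH:3][CH2:5]2)cc1>>COC(=O)c1ccc(-[c:9]2[cH:7][cH:8][cH:11][cH:3][cH:5]2)cc1.[H][H]`? You make H8-H5, and you break H8-C8 and C5-H5. As drawn, from left to right, this step is a loss of dihydrogen from a cyclohexa-1,4-diene to an arene. Now look at the reactant, `COC(=O)c1ccc([C:9]2=[CH:7][CH2:8][CH:11]=[CH:3][CH2:5]2)cc1`. What is in it? A six-membered carbon ring, and you can walk round it through C9, C7, C8, C11, C3 and C5. C7-C9 and C3-C11 are the two double bonds as drawn. C8 and C5 are the two methylene carbons, and they stand opposite each other in the ring. So where do the two departing hydrogens come from? H8 is one of the two hydrogens on C8, and H5 is one of the two on C5: one hydrogen leaves each methylene carbon, and the other hydrogen on each stays where it is. What else sits at the reacting atoms? C7, C11 and C3 each carry one hydrogen. C9 carries no hydrogen; it bears a benzene ring, and at the para position of that ring stands a methyl ester group. What about the ring bonds? C8-C7, C8-C11, C9-C5 and C5-C3, single as drawn in the reactant, gain double-bond character, and C7-C9 and C3-C11, double as drawn, become ring bonds of the arene. The products are dihydrogen, `[H][H]`, and `COC(=O)c1ccc(-[c:9]2[cH:7][cH:8][cH:11][cH:3][cH:5]2)cc1`: the six-membered ring is now a new benzene ring, each of its carbons bearing one hydrogen except C9, which holds the bond to the ester-bearing ring. On geometries from B3LYP-D3(BJ)/def2-SVP throughout: electronic energies in the gas phase, with barriers from the reactant at its lowest located minimum. At B3LYP-D3(BJ)/def2-SVP this step's barrier is 46.2 kcal/mol, at ωB97M-V/def2-TZVP 49.4 kcal/mol: a move by +3.2 kcal/mol. Its class, 73 steps computed alike, has a median of +3.6 kcal/mol for that change, with eight of ten from +3.2 kcal/mol to +4.0 kcal/mol: this step lies at the lower edge of that span. A next step of this class computed alike: its barrier at B3LYP-D3(BJ)/def2-SVP plus the class's median, give or take 0.4 kcal/mol, is what to expect at ωB97M-V/def2-TZVP: it held in eight of ten or more of these steps. For this step the sum is 49.8 kcal/mol and the barrier at ωB97M-V/def2-TZVP 49.4 kcal/mol: 0.4 kcal/mol apart, within the allowance.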